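How far can the median of a class stand in for one of its members? We put one case on the whiteboard and go through it slowly.

The reactant is `C[C@@:1](N)([CH2:2]O)[CH2:7][O:6]N`, the product `C[C@:1](N)([O:6]N)[CH2:7][CH2:2]O`. We read the drawings. C1 is a quaternary carbon that carries a methyl group, an amino group, the hydroxymethyl arm through C2 and the C7 methylene. C7 is bonded to O6, and O6 bears its own amino group. In the product, O6 sits on C1, and C2 is bonded to C7. So two neighbours trade places across the bond between C1 and C7, which stays as drawn. C1-C2 breaks and C7-O6 breaks. C7-C2 forms and C1-O6 forms. The four reacting atoms C1, C2, C7 and O6 form a ring of four atoms at the transition state.

What makes this reaction one of a class, and over what is that class counted? The class is defined by the bonds that form and break (C7-C2 and C1-O6 form, and C1-C2 and C7-O6 break), by one reactant molecule and by the RGD1 data set, computed anew at B3LYP-D3(BJ)/def2-SVP; nothing else is shared by rule. The numbers of the class are counted over the 57 reactions of this class from the RGD1 data set that we have computed anew, each with a path of our own that joins its two ends.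

We begin with geometry. Where do the saddle points of the class put the carbon that migrates? The statistics show a median C7-C2 length of 2.15 Å at the transition states of the class and a median C1-C2 length of 2.23 Å. For the bond to oxygen that opens, we find a median C7-O6 length of 2.18 Å and a 10th-percentile C7-O6 length of 1.93 Å.

Now we ask what the card says for our case alone, bond by bond. For the new carbon-carbon bond, the class card's estimate of 2.16 Å for C7-C2 at the transition state, made without this reaction, came out 0.07 Å too long. For the new bond to oxygen, the class card's estimate of 2.38 Å for C1-O6 at the transition state, made without this reaction, came out 0.07 Å too short. For the old carbon-carbon bond, the class card's estimate of 2.23 Å for C1-C2 at the transition state, made without this reaction, came out 0.10 Å too short. For the old bond to oxygen, the class card's estimate of 2.18 Å for C7-O6 at the transition state, made without this reaction, came out 0.21 Å too long. The optimised saddle point itself has C7-C2 at 2.09 Å and C1-O6 at 2.45 Å and C1-C2 at 2.33 Å and C7-O6 at 1.97 Å at the transition state.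

Lengths of unlike bonds are awkward to set side by side, and we want a word on progress; for that, bond orders are Wiberg bond orders in the IAO basis, at B3LYP-D3(BJ)/def2-SVP. Which of the two new bonds has come further? Here at the transition state, C7-C2 is further along than C1-O6. How does the migrating carbon stand between its old partner and its new one? We see that at the transition state, C1-C2 is further along than C7-C2. And the oxygen, between C7 and C1? In the computed structure, at the transition state, C1-O6 is less advanced than C7-O6. As for the place along the path, the transition state is central.

Only now do we turn to energies. One convention before that: energies are given in electronic energy at ωB97M-V/def2-TZVP//B3LYP-D3(BJ)/def2-SVP in the gas phase, unless something else is named, and a barrier is counted from the minimum at the reactant end of the path. How high is the anchor? The card has a median barrier of the class of 86.7 kcal/mol in electronic energy above the minimum at the reactant end of the path. What does the card then say for this one reaction? We note that the class card's estimate of 86.6 kcal/mol for the barrier in electronic energy above the minimum at the reactant end of the path at ωB97M-V/def2-TZVP//B3LYP-D3(BJ)/def2-SVP in the gas phase, made without this reaction, came out 0.2 kcal/mol too low. How good is such an estimate across the reactions counted? The test by leaving out gives a mean absolute error of 4.1 kcal/mol for the card's own estimate of the barrier in electronic energy (the median of the other members), each member left out in turn, and for 32% of the members the left-out estimate lies within two kcal/mol of the calculated barrier. That leaves the case's own energies. Between its end points, the path has a reaction energy of -8.3 kcal/mol in electronic energy between the minima at the two ends of the path at ωB97M-V/def2-TZVP//B3LYP-D3(BJ)/def2-SVP in the gas phase. For the climb to the four-atom ring, the calculation finds a barrier of 86.8 kcal/mol in electronic energy above the minimum at the reactant end of the path at ωB97M-V/def2-TZVP//B3LYP-D3(BJ)/def2-SVP in the gas phase.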